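How far along its path does the saddle point of this step lie, and where does that place it among the steps of its class?

The reaction as drawn is `C[C:4](=[O:8])[C@H:1](c1ccoc1)[SiH3:9]>>C/[C:4]([O:8][SiH3:9])=[CH:1]\c1ccoc1`. On the left, C1 carries four different substituents: a hydrogen, the silyl group through Si9, a furan ring, and an acetyl group through its carbonyl carbon C4. The drawing marks C1 as a stereocentre and gives its configuration. The ring carbon joined to C1 has no bond to the ring oxygen; it is bonded to two other ring carbons, and one of these is bonded to that oxygen. Next to C1 stands C4, which bears a methyl group and the carbonyl oxygen O8. Si9 carries three hydrogens besides its bond to C1. In the reactant, O8 is bonded to C4 alone, by a double bond. The furan ring counts five ring atoms, four carbons and one oxygen, and it stands unchanged on both sides of the arrow.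

The step drawn here, read from left to right, is a 1,3-shift of a silyl group from carbon to oxygen.

The reactant is a ketone with the silyl group on the carbon next to the carbonyl carbon. The product is an enol ether with that group on oxygen. Si9-O8 forms and Si9-C1 breaks. In the same step, C1-C4 rises to a double bond and C4-O8 drops to a single bond. Si9 keeps its three hydrogens throughout. In the product, O8 bridges C4 and Si9. C4 bears the methyl group, O8 and the double bond to C1. C1 bears its hydrogen, the furan ring and that same double bond, and it is no longer a stereocentre. The double bond is drawn with a defined geometry. The furan ring therefore sits directly on one end of the double bond, and O8 and the methyl group sit on the other end. One molecule goes in and one comes out, with the same atoms on each side, so reactant and product are isomers.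

Energies are electronic, at B3LYP-D3(BJ)/def2-SVP in the gas phase, counted from the minimum at the reactant end of the path; how far a bond has come means the share made of its change in Wiberg bond order between the path's two ends. 26.9 kcal/mol up to the saddle point, -8.4 kcal/mol from end to end of the path. At the saddle point Si9-O8 measures 1.94 Å (bond order 0.44) and Si9-C1 measures 2.25 Å (bond order 0.40). On the mean the two forming and breaking bonds have come 54% of their way at the saddle point; the 171 steps of its class computed alike show a median of 54%, eight of ten between 52% and 55%: this step lies at that median. Up to a reaction energy of -7.8 kcal/mol, their median, these steps make up the more downhill half, with saddle points at a median of 53%; the other half at 55%: in this class the bonds have come less far at the saddle points of the more downhill steps; this step is of the more downhill half. Over 167 classes computed alike the classes' saddle points lie at a median of 26% in the most downhill third of the classes, by their median reaction energies (-107.9 kcal/mol to -35.0 kcal/mol), of 39% in the middle third and of 51% in the third at the uphill end (-7.8 kcal/mol to +38.4 kcal/mol); this step's class, at -7.8 kcal/mol, stands in the last third; for related steps textbooks know this direction, the more downhill the earlier the saddle point, as the Hammond postulate. Eight of ten or more of the steps of this step's class keep within 2 points of its median; allow for as much on a next step of the class; less far the more downhill that next step is.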